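Which bonds are made and broken in `CO[C:5]1=[CH:7][C@H:4](C(C)C)[C:8]1=O>>CO[C:5](/[CH:7]=[CH:4]/C(C)C)=[C:8]=O`, and what stands at the reacting atoms on each side of the step?

As drawn, from left to right, this step is an electrocyclic ring opening of a cyclobutenone to a vinylketene.

C8-C4 breaks, and no pair of atoms that is unbonded in the reactant becomes bonded in the product. C8-C5 rises to a double bond, C7-C4 rises to a double bond, and C5-C7 drops to a single bond.

The reactant is a four-membered carbocycle that holds a ketone and one ring double bond. C8 is its carbonyl carbon, with its two ring bonds running to C4 and C5. C4 is the reactant's one stereocentre, and it bears a hydrogen and an isopropyl group. C5 bears a methoxy group.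

The product has no ring: it is an open chain in which a ketene unit stands next to an alkene. C8 is the central carbon of the ketene and C5 its substituted end, which keeps the methoxy group. C4 is now an alkene carbon and its stereocentre is gone. The isopropyl group and C5 stand trans across C7-C4, as drawn. Each side is one molecule, and the two are isomers.

The two reaction energies told here are taken between the reactant and the product, each at its lowest located minimum, as the product side's energy less the reactant side's; the level is B3LYP-D3(BJ)/def2-SVP in the gas phase, for geometries and harmonic frequencies too; the class is one in which one molecule becomes another. This step's reaction energy is 10.9 kcal/mol in electronic energy and 9.6 kcal/mol with zero-point energy: a correction of -1.3 kcal/mol. Every vibration keeps some energy even at absolute zero, its zero-point energy; as many molecules leave as entered, and what changes is how stiff the vibrations are. Leaving the class aside and counting all 14,077 computed steps in which one molecule becomes another, none larger than 26 non-hydrogen atoms, the median of the corrections is 0.0 kcal/mol and four in five fall between -0.9 kcal/mol and +1.8 kcal/mol; without a class to go by, the estimate is the electronic reaction energy itself, give or take 1.8 kcal/mol. Set apart as this class, 919 counted steps show a median correction of -1.0 kcal/mol, with -1.3 kcal/mol to -0.6 kcal/mol for four in five; the step told here stands at the lower end of that range. With the class known, take 1.0 kcal/mol off a further step's electronic reaction energy to get the one with zero-point energy, with a margin of 0.4 kcal/mol (how far that range reaches from its median); what the margin covers is the correction's spread, not the error of a reaction energy. This step by the coarser rule: 10.9 kcal/mol unchanged, against 9.6 kcal/mol from the calculation, a gap of 1.3 kcal/mol, inside that rule's margin of 1.8 kcal/mol. With the class known, 10.9 kcal/mol less 1.0 kcal/mol comes to 9.9 kcal/mol, which leaves 0.3 kcal/mol to the computed 9.6 kcal/mol, inside the class's margin of 0.4 kcal/mol; on this step the class's rule is the closer of the two.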